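The step as drawn runs `CC[C@H:2]([CH2:3]C(=O)C(F)(F)F)[O:1][C:7](SC)=[S:8]>>CC/[CH:2]=[CH:3]\C(=O)C(F)(F)F.CS[C:7](=[O:1])[SH:8]`.

As drawn, from left to right, this step is a Chugaev elimination.

What sits on and next to the reacting atoms of the reactant? C2 is a stereocentre and carries an ethyl group, one hydrogen and O1. Its neighbour C3 is a methylene carbon: it holds H3 and a second hydrogen, and it is joined to the carbonyl carbon of a trifluoroacetyl group. O1 links C2 to C7, and C7 bears a methylsulfanyl group and the thione sulfur S8. The reactant is a xanthate ester with a trifluoromethyl ketone in the same chain.

What stands on the product side? Two molecules stand there. One is an enone, with the ethyl group on C2 and the trifluoroacetyl group on C3 drawn on the same side of the alkene. The stereocentre at C2 is gone in this molecule. The other is a carbonyl compound: C7 bears O1, the methylsulfanyl group and S8, and S8 bears the former H3.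

Which bonds are new and which are gone? H3-S8 forms, H3-C3 breaks, and C2-O1 breaks. H3 passes from C3 to S8.

Which bonds change from single to double, or the reverse? C3-C2 rises to a double bond, O1-C7 rises to a double bond, and C7-S8 drops to a single bond.

What shape do the reacting atoms take at the transition state? C2, C3, H3, S8, C7 and O1 form a ring of six atoms.

The comparison is of electronic energies in the gas phase; reaction energies are differences between the separate, relaxed molecules of the two sides; both levels are run on one set of geometries, from B3LYP-D3(BJ)/def2-SVP. For this step the calculation gives a reaction energy of 14.4 kcal/mol at B3LYP-D3(BJ)/def2-SVP and of 7.1 kcal/mol at B3LYP-D3(BJ)/def2-TZVP: the reaction energy shifts by -7.3 kcal/mol. In this class, with 224 steps counted, the shift has its median at -6.0 kcal/mol; -7.4 kcal/mol to -5.0 kcal/mol holds eight of ten; this step, one of those counted, lies inside that span. As to a further step of the class, the class's rule gives that step's reaction energy at B3LYP-D3(BJ)/def2-TZVP as the one at B3LYP-D3(BJ)/def2-SVP less 6.0 kcal/mol; 1.4 kcal/mol is the margin (how far that span reaches from its median); what the margin covers is the shift's spread among the counted steps, not the error of either level. Applied to this step, the rule turns 14.4 kcal/mol into 8.4 kcal/mol (less 6.0 kcal/mol), where B3LYP-D3(BJ)/def2-TZVP gives 7.1 kcal/mol; the two values lie 1.3 kcal/mol apart, inside the margin; the rule aside, 7.3 kcal/mol separates the value at B3LYP-D3(BJ)/def2-SVP from the value at B3LYP-D3(BJ)/def2-TZVP.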